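`CC(C)(C)O[C@@H:9]1[C:7](C)=[CH:1][O:2]1>>CC(C)(C)O/[CH:9]=[C:7](\C)[CH:1]=[O:2]`

`CC(C)(C)[C@@H:9]1[C:7](C)=[CH:1][O:2]1>>CC(C)(C)/[CH:9]=[C:7](\C)[CH:1]=[O:2]`

The two reactions drawn here belong to one class: read from left to right, each is a four-electron ring opening of a 2H-oxete.

The two reactions differ at one position: C9 carries a tert-butoxy group in the tert-butoxy member and a tert-butyl group in the tert-butyl member. The tert-butoxy group is bound to C9 through an oxygen atom, the tert-butyl group through a quaternary carbon atom. Each reactant is a four-membered ring of one oxygen and three carbons. Within it, O2 is bonded to C1 and C9, and a double bond joins C1 to C7; C7 bears a methyl group, C1 a hydrogen, and C9, the saturated ring carbon, a hydrogen beside the varied group. In both members the O2-C9 bond breaks and the ring opens; no bond forms between atoms that were apart. O2-C1 rises to a double bond, C7-C9 rises to a double bond, and C1-C7 drops to a single bond. The varied group stands directly on one end of the breaking bond. Each product is an open-chain aldehyde: C1 is the aldehyde carbon with O2 as its carbonyl oxygen, and the alkene carries the methyl group on C7 and the varied group on C9.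

Both members' barriers are counted from the reactant at its lowest located minimum; one set of geometries, from B3LYP-D3(BJ)/def2-SVP, serves both kinds of energy, and the harmonic frequencies come from there too; the level B3LYP-D3(BJ)/def2-SVP and the gas phase hold for every barrier here; gaps of 1.0 kcal/mol or less are left uncalled; 298.15 K and 1 atm, ideal gas, are the conditions of the free energies.

In electronic energy one finds a barrier of 11.3 kcal/mol for the tert-butoxy member and of 25.6 kcal/mol for the tert-butyl member, a gap of 14.3 kcal/mol with the tert-butoxy member as the lower.

The tert-butoxy member's barrier stands at 10.0 kcal/mol and the tert-butyl member's at 23.6 kcal/mol in free energy: the tert-butoxy member has the lower one, by 13.6 kcal/mol.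

Between electronic energy and free energy the two barriers move by -1.3 kcal/mol (the tert-butoxy member) and -2.0 kcal/mol (the tert-butyl member); the gap between the two, counted as the tert-butyl member's barrier less the tert-butoxy member's, changes from +14.3 kcal/mol to +13.6 kcal/mol, by 0.7 kcal/mol.

Taking the counted pairs of the class together, 368 pairs of 264 reactions, barriers move by 1.9 kcal/mol in the median, gaps by 0.4 kcal/mol, each taken without its sign; in eight of ten pairs the gap moves by 1.0 kcal/mol at most; counted over the 296 pairs whose gap is called in electronic energy: the same order in free energy in 282, the other order in none, too close to call in 14; this pair is among those counted.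

For a further pair of this class, the estimate of the gap in free energy is the gap in electronic energy, to within 1.0 kcal/mol in eight cases of ten; a barrier by itself moves by 1.9 kcal/mol in the median, at least twice as far as a gap (0.4 kcal/mol); what is counted is how the change of the kind of energy carries through a pair, not the error of the harmonic treatment.

Here the gap moves by 0.7 kcal/mol and so lies within the 1.0 kcal/mol that eight of ten keep; and the order stands: the lower barrier is the tert-butoxy member's in electronic energy and in free energy.

How often such an estimate holds was counted on some computed cases of the class; for further cases it may hold less often.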